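`Br[C:8]#[N+:7][O-:3].CC(C)N(C)[C:1]#[N:6]>>CC(C)N(C)[c:1]1[o:3][n:7][c:8](Br)[n:6]1`

`Br[C:8]#[N+:7][O-:3].CCN(C)[C:1]#[N:6]>>CCN(C)[c:1]1[o:3][n:7][c:8](Br)[n:6]1`

Taken from left to right as drawn, each of the two reactions is a 1,3-dipolar cycloaddition of a nitrile oxide to a cyano group.

One group is swapped between the two structures: the isopropyl member has an isopropyl group on the amine nitrogen of the cyanamide, and the ethyl member has an ethyl group there. Two molecules stand on the left-hand side of each reaction. One is bromo nitrile oxide, the same in both members: a chain of bromine, C8, N7 and O3, with a triple bond C8-N7, a positive charge on N7 and a negative charge on O3. The other is the cyanamide, whose cyano group holds the triple bond N6-C1, with C1 joined to an amine nitrogen that also bears a methyl group. One molecule stands on the right-hand side, built around a five-membered ring of O3, N7, C8, N6 and C1. Its new bonds are C8-N6 and O3-C1. The triple bonds C8-N7 and N6-C1 are gone, and each stands as a double bond of the ring. N7 and O3 carry no formal charge there. On both sides the changed group stands on the amine nitrogen. That nitrogen is bonded to C1: the group stands on no atom whose bonds change, but on a neighbour of one.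

Lower means more negative or less positive, and a lower member is named only where the two differ by more than 1.0 kcal/mol; right-hand side less left-hand side, taken between the separate, relaxed molecules of the two sides: that is either member's reaction energy; the same structures, those optimised in the gas phase, are used in both media; the four reaction energies are electronic energies, computed at B3LYP-D3(BJ)/def2-SVP.

The isopropyl member's reaction energy in the gas phase amounts to -69.3 kcal/mol, the ethyl member's to -70.6 kcal/mol, so that the ethyl member lies 1.3 kcal/mol lower.

In a conductor-like polarizable continuum model of toluene the isopropyl member shows a reaction energy of -67.4 kcal/mol, the ethyl member one of -68.4 kcal/mol; the two differ by 1.0 kcal/mol: too close to call.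

Subtracting the isopropyl member's reaction energy from the ethyl member's gives the energy of a formal exchange: the ethyl member's reaction forwards, the isopropyl member's backwards.

Putting the conductor-like model of toluene in place of the gas phase shifts the isopropyl member's reaction energy by +1.9 kcal/mol and the ethyl member's by +2.2 kcal/mol; the difference between the two changes by 0.3 kcal/mol, from -1.3 kcal/mol to -1.0 kcal/mol.

From 45 reactions of this class 60 pairs were formed and counted: a pair's difference changes by a median of 0.4 kcal/mol, against 1.9 kcal/mol for a reaction energy alone, both as sizes; in eight pairs out of ten the change is 0.6 kcal/mol or less; a lower member can be named in the gas phase in 39 pairs: in the conductor-like model of toluene the same member is lower in 37, the other in none, and the call is too close in 2; this pair was itself counted for the class.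

On a further pair from this class, estimate the difference in the conductor-like model of toluene by the one in the gas phase; eight times out of ten the two lie within 0.6 kcal/mol; in 37 of the 39 ranked pairs the lower member stays the same; a difference changes by 0.4 kcal/mol in the median, a reaction energy on its own shifts by 1.9 kcal/mol: at least twice as much; what is measured is the change of medium, not the error of the continuum model.

For this pair the rule is off by 0.3 kcal/mol, a miss within the 0.6 kcal/mol that covers eight pairs in ten; the ranking that can be given in the gas phase, with the ethyl member lower, is too close to call in the conductor-like model of toluene.

How often such an estimate holds was counted on some computed cases of the class; for further cases it may hold less often.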